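What has to be known at the outset is what the drawing holds: `CS[C:3]([O:7][CH2:6][C:9](c1ccncc1)=[CH2:5])=[S:8]>>CS[C:3](=[O:7])[S:8][CH2:5][C:9](c1ccncc1)=[CH2:6]`. The forecaster reasoned that the new carbon-oxygen double bond and the new carbon-sulfur single bond would make the step clearly downhill. As drawn, from left to right, this step is a concerted [3,3] rearrangement of an O-allylic thiono compound to the S-allylic thiolo compound.

Which atoms are involved? S8 and O7 both sit on C3, which also carries the methylthio group. O7 is joined to C6, C6 to C9, and C9 carries the pyridine ring and the terminal carbon C5. S8-C5 forms and O7-C6 breaks. In the same step C3-O7 rises to a double bond and S8-C3 drops to a single bond. C6-C9 rises to a double bond and C9-C5 drops to a single bond. The reacting atoms S8, C3, O7, C6, C9 and C5 make up a ring of six atoms at the transition state, and the path in question has them in a boat.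

What should such a path cost? The forecaster thought that the boat would add to the cost through eclipsing and a contact between C3 and C9. The forecaster judged that the pyridyl group on C9 would neither build nor lose much conjugation at the transition state. And what should the transition state look like? The forecaster reasoned that a downhill, asynchronous step should place its transition state early. It reasoned that the breaking bond would be stretched there and that the forming bond to the large, soft sulfur would still be long. The forecaster concluded with a figure for the barrier, a length for each of the two bonds and an early transition state.

Each of those items needs its own number, and each number needs its terms stated. Barriers are counted from the minimum at the reactant end of the path; unless something else is named they are given in electronic energy with zero-point energy, in the gas phase, at ωB97M-V/def2-TZVP//B3LYP-D3(BJ)/def2-SVP. The energy balance of the step comes to a -13.0 kcal/mol reaction energy in electronic energy with zero-point energy between the minima at the two ends of the path at ωB97M-V/def2-TZVP//B3LYP-D3(BJ)/def2-SVP in the gas phase.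

How high is the climb, and does the answer depend on the method? The barrier in electronic energy with zero-point energy above the minimum at the reactant end of the path in the gas phase, always with the saddle point and the minima on both sides as optimised at B3LYP-D3(BJ)/def2-SVP, comes to 23.0 kcal/mol at B3LYP-D3(BJ)/def2-SVP, 25.4 kcal/mol at PBE0-D3(BJ)/def2-SVP, 24.5 kcal/mol at PBE0-D3(BJ)/def2-TZVP, 29.1 kcal/mol at ωB97X-D/def2-SVP and 28.2 kcal/mol at ωB97M-V/def2-TZVP. The blind forecast of 31.0 kcal/mol for the barrier in electronic energy with zero-point energy above the minimum at the reactant end of the path at ωB97M-V/def2-TZVP//B3LYP-D3(BJ)/def2-SVP in the gas phase came out 2.8 kcal/mol too high.

Next comes the bond that breaks. In the calculation it appears as O7-C6 measuring 1.43 Å at the reactant end of the path and then as O7-C6 measuring 1.87 Å at the transition state. The forecast of 2.05 Å for O7-C6 came out 0.18 Å too long.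

What of the bond that forms, seen from its finished state? The optimised structures have S8-C5 measuring 1.84 Å at the product end of the path and S8-C5 measuring 2.53 Å at the transition state. The forecast of 2.55 Å for S8-C5 came out 0.02 Å too long, which counts as a hit.

Lengths of two different bonds cannot be laid side by side without a common scale, and the look of the transition state needs one. Bond orders supply it: the bond orders are of Wiberg's kind, in the IAO basis and the charges are IAO charges, at B3LYP-D3(BJ)/def2-SVP. The saddle point has a bond order of 0.33 for S8-C5 at the transition state and a bond order of 0.45 for O7-C6. On the two sides of C3 stand a bond order of 1.42 for C3-O7 and a bond order of 1.36 for S8-C3. On the two sides of C9 stand a bond order of 1.30 for C6-C9 and a bond order of 1.49 for C9-C5.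

How far has each of the two main bonds travelled? S8-C5 has covered 34% of the way to its product bond order, and O7-C6 has covered 51% of the way to its product bond order. On average the two forming and breaking bonds stand at 42% of their change in bond order. The blind forecast that the transition state would be early does not hold: this is a central transition state.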